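`CC(=O)[C:5](C)=[N+:2]=[N-:8].COC[N:1]=[CH2:3]`

Student: Can you take me through this step between a diazo compound and an imine, and tell me what its reaction energy comes to?

Tutor: Take the ring of atoms in which the bonds change: C5, N2, N8, N1 and C3, five atoms in all, here in the reaction as drawn: `CC(=O)[C:5](C)=[N+:2]=[N-:8].COC[N:1]=[CH2:3]>>COC[N:1]1[N:8]=[N:2][C@:5](C)(C(C)=O)[CH2:3]1`. As drawn, from left to right, this step is a 1,3-dipolar cycloaddition of a diazo compound to an imine. On the left stands the diazo compound. Its carbon C5 carries a methyl group and an acetyl group and is doubly bonded to N2, which bears a formal positive charge. N2 is doubly bonded to the terminal N8, which bears a formal negative charge. Beside it stands the imine, whose N1 carries a methoxymethyl group and is doubly bonded to C3, a methylene end. On the right stands one molecule, built on a ring of three nitrogen atoms and two carbon atoms. Two bonds are new: C5-C3 forms between the diazo carbon and the methylene end, and N8-N1 forms between the terminal nitrogen and the imine nitrogen. No bond is cut through in the drawing. C5-N2 drops to a single bond, and C3-N1 drops to a single bond. The formal charges on N2 and N8 are gone from the drawing. C5 now bears four different groups, and the drawing fixes one configuration there. Both reaction energies are taken between the separate, relaxed molecules of the two sides, the reactant side's energy being taken off the product side's; geometries, harmonic frequencies and energies are all computed at B3LYP-D3(BJ)/def2-SVP in the gas phase; the class is one in which two molecules become one. In electronic energy the reaction energy is -24.6 kcal/mol, with zero-point energy -20.0 kcal/mol: this step's correction comes to +4.6 kcal/mol. Every vibration keeps some energy even at absolute zero, its zero-point energy; two molecules end as one, so free motion has turned into further vibrations, and the product side holds more zero-point energy. Leaving the class aside and counting all 22,029 computed steps in which two molecules become one, none larger than 28 non-hydrogen atoms, the corrections centre on a median of +4.5 kcal/mol, with four in five between +3.4 kcal/mol and +5.6 kcal/mol; a step of an unknown class can go by this: add 4.5 kcal/mol to its electronic reaction energy, give or take 1.1 kcal/mol. That margin comes from the classes counted, most of them cycloadditions, and holds less often outside them. +4.9 kcal/mol is the median correction of 68 counted steps of this one class; four in five of them lie from +4.3 kcal/mol to +5.5 kcal/mol; this step's own correction lies inside that range. The class's rule gives a further step's reaction energy with zero-point energy as its electronic reaction energy plus 4.9 kcal/mol, give or take 0.6 kcal/mol, that range's farthest reach from its median; it is the correction's spread that the margin measures: how accurate the reaction energy is at this level is another matter. On this step the coarser rule gives -20.1 kcal/mol against -20.0 kcal/mol computed: 0.1 kcal/mol apart, inside the coarser rule's margin of 1.1 kcal/mol. The class's rule yields -24.6 kcal/mol plus 4.9 kcal/mol, that is -19.7 kcal/mol, and leaves 0.3 kcal/mol to the computed -20.0 kcal/mol: inside the class's margin of 0.6 kcal/mol; on this step the rule by the count of molecules is the closer of the two.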